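The forecaster had before it the two drawn structures, `N[c:4]1[nH:1][cH:8][cH:7][c:3]1O` and `N[C+:4]1[NH:1][CH:8]=[C-:7][C@H:3]1O`, the list of bonds that change, and the method and medium to be used; no energy, no distance and no bond order was available to it. The drawn structures alone show this much. The reactant is a five-membered ring holding one nitrogen, N1, with an amino group on C4 and a hydroxyl group on C3. The hydrogen H7 sits on C7, the ring carbon next to C3. In the step C7-H7 breaks and C3-H7 forms, so that C3 ends with four single bonds while the product is drawn with a positive formal charge on C4 and a negative one on C7. The three reacting atoms, C3, H7 and C7, close a ring of three at the transition state.

The forecaster reasoned that moving the hydrogen to C3 would cost the ring its cyclic delocalisation altogether. It reasoned that the amino group and N1 would each support the cationic end at C4 with a lone pair, but that the anionic end at C7 would have no group nearby to take up its charge. The hydroxyl group was expected to play no part once C3 is saturated. The forecaster held that a bridged passage of hydrogen between two neighbouring trigonal carbons would be costly in its own right. From these points it expected a very high barrier. The forecaster argued that a product placed so high above the reactant should draw the transition state toward itself, so that the hydrogen would already stand closer to C3 than to C7.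

The geometry comes before the energy. The calculation gives C7-H7 measuring 1.09 Å at the reactant end of the path and C3-H7 measuring 1.12 Å at the product end of the path, the two ordinary bonds between which H7 travels. At the saddle point, C3-H7 at the transition state, 1.24 Å, is shorter than C7-H7, 1.41 Å. On terms, by bond order is meant the Wiberg bond order in the IAO basis, by charge the IAO charge, at B3LYP-D3(BJ)/def2-SVP. The calculation then gives a bond order of 0.52 for C3-H7 at the transition state and a bond order of 0.33 for C7-H7, and on average the two forming and breaking bonds stand at 63% of their change in bond order. The charges at the bridge are C7 with a charge of -0.44 e and H7 with a charge of 0.24 e. As to the course of the path, the path has a single stage.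

For the energies a convention is needed: what follows is electronic energy at ωB97M-V/def2-TZVP on geometries from B3LYP-D3(BJ)/def2-SVP in the gas phase wherever nothing else is named, with each barrier counted from the minimum at the reactant end of the path. The calculation gives a reaction energy of 62.2 kcal/mol in electronic energy between the minima at the two ends of the path at ωB97M-V/def2-TZVP//B3LYP-D3(BJ)/def2-SVP in the gas phase. For the height of the saddle point under three functionals, on this one geometry the barrier in electronic energy above the minimum at the reactant end of the path in the gas phase comes to 79.3 kcal/mol at B3LYP-D3(BJ)/def2-SVP, 78.5 kcal/mol at M06-2X/def2-TZVP and 77.6 kcal/mol at ωB97M-V/def2-TZVP.

The guesses can now be taken one at a time. On the barrier, the blind forecast of 78.0 kcal/mol for the barrier in electronic energy above the minimum at the reactant end of the path at ωB97M-V/def2-TZVP//B3LYP-D3(BJ)/def2-SVP in the gas phase came out 0.4 kcal/mol too high, which counts as a hit. On the place of the saddle point along the path, the blind forecast that the transition state would be late holds: the saddle point is late. On the forming bond, the blind forecast of 1.28 Å for C3-H7 at the transition state came out 0.04 Å too long, which counts as a hit. On the breaking bond, the forecast of 1.38 Å for C7-H7 came out 0.03 Å too short, which counts as a hit.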